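What is the barrier of this step, and how do I read it: `C[B:3](C)[C@@H:2]1[CH:5]=[CH:4][CH:7]=[C:8]1c1cc(F)cc(F)c1>>C[B:3](C)[C@:8]1(c2cc(F)cc(F)c2)[CH:2]=[CH:5][CH:4]=[CH:7]1`?

The bond to be made is B3-C8, and the bond to be broken is B3-C2. As drawn, from left to right, this step is a [1,5]-sigmatropic shift of a boryl group around a cyclopentadiene ring.

Look at the reactant ring with the labels in hand. It is a five-membered carbon ring, and going round it you meet C2, C5, C4, C7 and C8, with C8 joined back to C2. C2 is the one saturated ring atom: it carries a hydrogen and the boron B3. B3 has three bonds in the reactant, two to methyl groups and one to C2. The two ring double bonds are C4-C5 and C8-C7. C8 carries a phenyl ring with fluorine at both meta positions, and it has no hydrogen. C5, C4 and C7 each carry one hydrogen.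

C2 and C8 are neighbours in the ring, joined by a single bond on both sides of the arrow, and that link stays as drawn. So the boron passes to the adjacent ring carbon, the one bearing the aryl group, and the double bonds of the ring have to shift with it. C2-C5 rises to a double bond, and C7-C4 rises to a double bond. C8-C7 drops to a single bond, and C4-C5 drops to a single bond.

In the product C8 is the saturated ring atom, bearing both B3 and the aryl group, while C2 is now an alkene carbon with its hydrogen, and the new diene runs C2, C5, C4, C7. B3 keeps both methyl groups.

Geometries from B3LYP-D3(BJ)/def2-SVP; on them electronic energies in the gas phase, barriers from the reactant at its lowest located minimum. From B3LYP-D3(BJ)/def2-SVP to B3LYP-D3(BJ)/def2-TZVP this step's barrier goes from 9.7 kcal/mol to 10.4 kcal/mol: by +0.7 kcal/mol. The 44 steps of its class computed alike show +0.7 kcal/mol in the median for that change, eight of ten between +0.3 kcal/mol and +0.8 kcal/mol: this step lies inside that span. A next step of this class computed alike: its barrier at B3LYP-D3(BJ)/def2-SVP plus the class's median, give or take 0.4 kcal/mol, is what to expect at B3LYP-D3(BJ)/def2-TZVP: it held in eight of ten or more of these steps. On this step itself 9.7 kcal/mol with the median added gives 10.4 kcal/mol, 0.0 kcal/mol from the 10.4 kcal/mol at B3LYP-D3(BJ)/def2-TZVP: within that allowance; taken as it is, the barrier at B3LYP-D3(BJ)/def2-SVP misses that at B3LYP-D3(BJ)/def2-TZVP by 0.7 kcal/mol; this step is itself among the 44 steps counted.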